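A: Read the drawn molecules first. `O=[N+]([O-])c1cccc([C@@H:9]2[CH2:5][CH:4]=[N:6]2)c1` and `Fc1ccc([C@@H:9]2[CH2:5][CH:4]=[N:6]2)cc1` both hold a four-membered ring of C9, C5, C4 and N6, with a double bond between C4 and N6 and an aryl group on C9.

B: What happens to that ring?

A: It opens. C5-C9 breaks, C5-C4 rises to a double bond, N6-C9 rises to a double bond, and C4-N6 drops to a single bond. The products are `C=C/N=C/c1cccc([N+](=O)[O-])c1` and `C=C/N=C/c1ccc(F)cc1`.

B: And the change between the two members? Where does it sit?

A: On the aryl group, and that group stands on C9, an atom that loses a bond. The 3-nitrophenyl member has a nitro group at the meta position of the ring, and the 4-fluorophenyl member has a fluorine at the para position.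

B: What would one expect from the structures alone?

A: The forecaster reasoned that C9 would carry a partial positive character at the transition state. It argued that the meta nitro group would make C9 less willing to shed electron density. The forecaster thought that the para fluorine would partly compensate as a pi donor. It judged that the bond would break mostly homolytically, and that the polar effect through the ring would be small. The forecaster expected the 4-fluorophenyl member to have the lower barrier by a small gap. Unless something else is named, an energy here is an electronic energy at ωB97M-V/def2-TZVP on geometries from B3LYP-D3(BJ)/def2-SVP in the gas phase, and a barrier is counted from the reactant at its lowest located minimum. The blind forecast that the 4-fluorophenyl member would have the lower barrier holds: the barrier in electronic energy above the reactant at its lowest located minimum at ωB97M-V/def2-TZVP//B3LYP-D3(BJ)/def2-SVP in the gas phase for the 3-nitrophenyl member, 30.6 kcal/mol, is higher than that for the 4-fluorophenyl member, 29.4 kcal/mol. On the size of the gap, the blind forecast of 1.2 kcal/mol for the gap by which the 4-fluorophenyl member would lie below the other, both barriers taken in electronic energy above the reactant at its lowest located minimum at ωB97M-V/def2-TZVP//B3LYP-D3(BJ)/def2-SVP in the gas phase, came out exactly right, which counts as a hit.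

B: What does the swap of aryl group do to the barrier, read from one member to the other?

A: In the calculation, the barrier in electronic energy above the reactant at its lowest located minimum at ωB97M-V/def2-TZVP//B3LYP-D3(BJ)/def2-SVP in the gas phase of the 3-nitrophenyl member lies 1.2 kcal/mol above that of the 4-fluorophenyl member.

B: Then the transition states. The aryl group stands on C9, and C5-C9 is the bond that C9 loses. How long is it in each member?

A: C5-C9 at the transition state of the 4-fluorophenyl member, 2.09 Å, and that bond at the transition state of the 3-nitrophenyl member, 2.10 Å, are about the same.

B: Where does each transition state stand between reactant and product?

A: Bond orders are Wiberg bond orders in the IAO basis, at B3LYP-D3(BJ)/def2-SVP. The transition state is central in both members.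

B: And where does the step end, once the ring has opened and both sides are relaxed?

A: The reaction energy in electronic energy between the separate, relaxed molecules of the two sides at ωB97M-V/def2-TZVP//B3LYP-D3(BJ)/def2-SVP in the gas phase for the 3-nitrophenyl member, -8.5 kcal/mol, is higher than that for the 4-fluorophenyl member, -9.6 kcal/mol.

B: One last check: what are the barriers from the method that produced the geometries?

A: The barrier in electronic energy above the reactant at its lowest located minimum at B3LYP-D3(BJ)/def2-SVP in the gas phase for the 3-nitrophenyl member, 26.7 kcal/mol, is higher than that for the 4-fluorophenyl member, 25.5 kcal/mol.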